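I start from what is drawn. The reactant is `N/[N:5]=[C:8](\O)[C:9](=[O:4])[OH:3]`. C8 carries a hydroxyl group and is double-bonded to N5. N5 carries an amino group. Next to C8 sits C9, the carbon of a carboxylic acid group, with the carbonyl oxygen O4 and the hydroxyl oxygen O3.

The product is `N[N:5]([OH:3])[C:8](O)=[C:9]=[O:4]`. Now O3 sits on N5, with its hydrogen still attached. I go through the bonds. O3-N5 forms. C9-O3 breaks. C8-N5 drops to a single bond. C9-C8 rises to a double bond. C9 ends with two double bonds, one to C8 and one to O4. The hydroxyl group has moved from C9 across C8 to N5.

Which atoms take part at the saddle point? O3, C9, C8 and N5. They form a ring of four atoms there. I note that and move on.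

The saddle point and the minima on both sides were optimised at B3LYP-D3(BJ)/def2-SVP. Every other level is a single point on those geometries. My questions are plain. How high is the barrier at the geometry's own level? What do the other levels give? By how much does each move the number?

I fix the convention before any energy: energies are given in electronic energy at B3LYP-D3(BJ)/def2-SVP in the gas phase, unless something else is named, and a barrier is counted from the minimum at the reactant end of the path.

For the climb, the calculation gives a barrier of 95.7 kcal/mol in electronic energy above the minimum at the reactant end of the path at B3LYP-D3(BJ)/def2-SVP in the gas phase.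

Now the other levels, one functional after another. Leaving out the dispersion term, the calculation gives a barrier of 96.0 kcal/mol in electronic energy above the minimum at the reactant end of the path at B3LYP/def2-SVP//B3LYP-D3(BJ)/def2-SVP in the gas phase. The next functional gives a barrier of 102.3 kcal/mol in electronic energy above the minimum at the reactant end of the path at M06-2X/def2-TZVP//B3LYP-D3(BJ)/def2-SVP in the gas phase. The third gives a barrier of 97.8 kcal/mol in electronic energy above the minimum at the reactant end of the path at ωB97M-V/def2-TZVP//B3LYP-D3(BJ)/def2-SVP in the gas phase.

Where does the path end? At the geometry's own level the calculation gives a reaction energy of 87.4 kcal/mol in electronic energy between the minima at the two ends of the path at B3LYP-D3(BJ)/def2-SVP in the gas phase. Then comes a reaction energy of 87.6 kcal/mol in electronic energy between the minima at the two ends of the path at B3LYP/def2-SVP//B3LYP-D3(BJ)/def2-SVP in the gas phase. Next the calculation gives a reaction energy of 85.5 kcal/mol in electronic energy between the minima at the two ends of the path at M06-2X/def2-TZVP//B3LYP-D3(BJ)/def2-SVP in the gas phase. It also gives a reaction energy of 84.2 kcal/mol in electronic energy between the minima at the two ends of the path at ωB97M-V/def2-TZVP//B3LYP-D3(BJ)/def2-SVP in the gas phase.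

Now the shifts of the barrier, in the same order of levels. According to the calculation, going from B3LYP-D3(BJ)/def2-SVP to B3LYP/def2-SVP//B3LYP-D3(BJ)/def2-SVP, in electronic energy in the gas phase, moves the barrier, counted from the minimum at the reactant end of the path, by 0.3 kcal/mol, which counts as about the same. By the same reckoning, going from B3LYP-D3(BJ)/def2-SVP to M06-2X/def2-TZVP//B3LYP-D3(BJ)/def2-SVP, in electronic energy in the gas phase, raises the barrier, counted from the minimum at the reactant end of the path, by 6.5 kcal/mol. And for the third functional, going from B3LYP-D3(BJ)/def2-SVP to ωB97M-V/def2-TZVP//B3LYP-D3(BJ)/def2-SVP, in electronic energy in the gas phase, raises the barrier, counted from the minimum at the reactant end of the path, by 2.1 kcal/mol.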